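I start from the drawing: `CC(=O)[C:4]#[N+:9][N-:2]C.C1CC[C:3](=[O:8])C1>>CC(=O)[C:4]1=[N:9][N:2](C)[C:3]2(CCCC2)[O:8]1`. On the left, C4 carries an acetyl group and is bonded to N9, and N9 is bonded to N2, which carries a methyl group. The formal plus charge sits on N9 and the formal minus charge on N2. The other partner is a ketone: C3 is its carbonyl carbon, O8 is its oxygen, and C3 belongs to a ring of five carbons. On the right, C4 is bonded to O8 and N2 is bonded to C3.

The step drawn here, read from left to right, is a 1,3-dipolar cycloaddition of a nitrile imine to a carbonyl group.

Two bonds form: C4-O8 and N2-C3. O8-C3 drops to a single bond, and C4-N9 drops from a triple to a double bond. The new ring holds C4, N9, N2, C3 and O8, and C3 then belongs to both rings.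

I have three questions. How high is the barrier? From which starting point do I count it? How far does the number move when I change the level or the medium?

I fix the convention now: the setting, unless another is named: electronic energy, ωB97M-V/def2-TZVP//B3LYP-D3(BJ)/def2-SVP, the gas phase, with a barrier measured from the separated molecules. Here the saddle point has a barrier of 7.5 kcal/mol at ωB97M-V/def2-TZVP//B3LYP-D3(BJ)/def2-SVP in the gas phase, in electronic energy, above the separated molecules.

Now the starting point. The two partners also form a complex, and that minimum is a zero of its own. Counting from the complex, I get a barrier of 15.3 kcal/mol at ωB97M-V/def2-TZVP//B3LYP-D3(BJ)/def2-SVP in the gas phase, in electronic energy, above the complex of the two partners. I want the gap between the two zeros as well, and I take it at the level of the geometries.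

Counted from the complex of the two partners the barrier in electronic energy at B3LYP-D3(BJ)/def2-SVP in the gas phase is 10.4 kcal/mol higher than counted from the separated molecules. The depth of the complex is no sharp number here: in a double-zeta basis close partners borrow each other's basis functions, and that lowers both the complex and the transition state by a few kcal/mol against the separated molecules.

Next comes the method. I keep every structure as it stands and change only the energy calculation. Then with the saddle point and the minima on both sides kept as optimised at B3LYP-D3(BJ)/def2-SVP, the barrier in electronic energy above the separated molecules in the gas phase comes to 2.7 kcal/mol at B3LYP-D3(BJ)/def2-SVP, 2.9 kcal/mol at B3LYP-D3(BJ)/6-31G(d), 7.9 kcal/mol at B3LYP-D3(BJ)/def2-TZVP, 8.7 kcal/mol at ωB97X-D/6-311+G(d,p) and 7.5 kcal/mol at ωB97M-V/def2-TZVP.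

I measure each one against the level that the geometries come from, beginning with the other small basis set. With B3LYP-D3(BJ)/def2-SVP as the reference, B3LYP-D3(BJ)/6-31G(d)//B3LYP-D3(BJ)/def2-SVP moves the barrier, counted from the separated molecules, by no more than 0.2 kcal/mol, in electronic energy in the gas phase: the two values count as about the same. I keep the functional and go to the next basis set. With B3LYP-D3(BJ)/def2-SVP as the reference, B3LYP-D3(BJ)/def2-TZVP//B3LYP-D3(BJ)/def2-SVP gives a barrier, counted from the separated molecules, that is 5.2 kcal/mol higher, in electronic energy in the gas phase. Now I change the functional too. With B3LYP-D3(BJ)/def2-SVP as the reference, ωB97X-D/6-311+G(d,p)//B3LYP-D3(BJ)/def2-SVP gives a barrier, counted from the separated molecules, that is 6.0 kcal/mol higher, in electronic energy in the gas phase.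

The medium comes last, and I take one continuum medium at a time, each with two models. At B3LYP-D3(BJ)/def2-SVP, in electronic energy, a conductor-like polarizable continuum model of acetonitrile in place of the gas phase raises the barrier, counted from the separated molecules, by 4.1 kcal/mol; at B3LYP-D3(BJ)/def2-SVP, in electronic energy, the SMD (solvation model based on density) continuum model of acetonitrile in place of the gas phase raises the barrier, counted from the separated molecules, by 4.1 kcal/mol. I turn to the other medium. At B3LYP-D3(BJ)/def2-SVP, in electronic energy, a conductor-like polarizable continuum model of toluene in place of the gas phase raises the barrier, counted from the separated molecules, by 2.3 kcal/mol; at B3LYP-D3(BJ)/def2-SVP, in electronic energy, the SMD (solvation model based on density) continuum model of toluene in place of the gas phase raises the barrier, counted from the separated molecules, by 2.5 kcal/mol.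

Where does the step lead? The ring closure has a -35.8 kcal/mol reaction energy at B3LYP-D3(BJ)/def2-SVP in the gas phase, in electronic energy, between the minima at the two ends of the path. It also has a -42.6 kcal/mol reaction energy at ωB97M-V/def2-TZVP//B3LYP-D3(BJ)/def2-SVP in the gas phase, in electronic energy, between the minima at the two ends of the path.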